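The forecaster thought first that this would be one reorganisation inside a single molecule, with no outside partner to help. Let us put the structures on the board and go through it with them. We start from `CC(=O)C[C@@H](O)C(=O)O` and we want to arrive at `C[C@@]1(OC(=O)O)C[C@H]1O`; with labels on the reacting atoms the step reads `C[C:6](C[C@@H:3](O)[C:4](=O)O)=[O:9]>>C[C@@:6]1([O:9][C:4](=O)O)C[C@H:3]1O`. C3 is the carbon that carries the hydroxyl group, C4 is the carboxyl carbon attached to it, C6 is the ketone carbon with its methyl group, and O9 is the ketone oxygen. Reading the drawing, C3-C4 breaks. C4-O9 forms, so the carboxyl group ends up on oxygen. C3-C6 forms, and with the methylene carbon that already joins C3 and C6 a three-membered ring closes. C6-O9 drops to a single bond. The reacting atoms C3, C4, O9 and C6 make a ring of four atoms.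

Now the reasoning from the structures alone. The forecaster judged that the carboxyl carbon would be a poor migrating group. It reasoned that the hydroxyl group on C3 could offer only weak help as the bond to C4 lengthens, and that the methyl group on C6 would do hardly anything. The forecaster expected poor overlap in a four-centre array, so the barrier should be of the kind typical of unassisted skeletal rearrangements of an isolated molecule. The forecaster also argued that trading the ketone double bond for a small ring should cost energy overall, and that this cost would push the transition state to the product side. From that it inferred that C3-C4 should be stretched a long way at the saddle point, while C3-C6 should be short but still open.

We turn to the calculation, geometry first. The starting molecule has C3-C4 at 1.52 Å at the reactant end of the path, and the optimised saddle point has C3-C4 at 1.87 Å at the transition state. For this breaking bond, the forecast of 2.25 Å for C3-C4 is 0.38 Å longer than the calculated value. The ring-closing contact comes next: we find C3-C6 at 1.89 Å, on its way to C3-C6 at 1.51 Å at the product end of the path. The blind forecast of 1.98 Å for C3-C6 at the transition state is 0.09 Å longer than the calculated value and counts as a hit. The third bond of the set, the one to oxygen, shows C4-O9 at 1.51 Å. The motion across the top carries a single imaginary frequency of 762i cm-1, and of the stretching of the three forming and breaking bonds in the imaginary mode, C3-C4 makes up 52%.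

How far has each bond come at this point? A word on terms before we answer: by bond order is meant the Wiberg bond order in the IAO basis, by charge the IAO charge, at B3LYP-D3(BJ)/def2-SVP. For the carboxyl transfer, C4-O9 has covered 66% of the way to its product bond order at the transition state, and C3-C4 has covered 46% of the way to its product bond order. For the ring closure, C3-C6 has covered 38% of the way to its product bond order. Across the set, on average the three forming and breaking bonds stand at 50% of their change in bond order, and the calculation assigns a synchronicity of 0.84 at the transition state. On the position of the saddle point along the path, the blind forecast that the transition state would be late does not hold: the saddle point is central.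

That leaves the energies, and we fix the convention: what follows is electronic energy at ωB97M-V/def2-TZVP on geometries from B3LYP-D3(BJ)/def2-SVP in the gas phase wherever nothing else is named, with each barrier counted from the minimum at the reactant end of the path. Between the two ends we have a reaction energy of 18.7 kcal/mol in electronic energy between the minima at the two ends of the path at ωB97M-V/def2-TZVP//B3LYP-D3(BJ)/def2-SVP in the gas phase. For the height of the saddle point we write on the board a barrier in electronic energy above the minimum at the reactant end of the path at ωB97M-V/def2-TZVP//B3LYP-D3(BJ)/def2-SVP in the gas phase that comes to 84.1 kcal/mol. Against that number, the blind forecast of 72.0 kcal/mol for the barrier in electronic energy above the minimum at the reactant end of the path at ωB97M-V/def2-TZVP//B3LYP-D3(BJ)/def2-SVP in the gas phase lies 12.1 kcal/mol under the calculated value.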